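Start with what sits on the reacting carbons. The diene `Cl[C:5]1=[CH:7]C[CH:2]=[CH:8]1` is a five-membered ring with one methylene carbon; its diene ends are C7 and C2, and the chlorine stands on C5, next to C7. The partner `N#C/[CH:9]=[CH:4]/Cl` carries a cyano group on C9 and a chlorine on C4, on opposite sides of the double bond. C7-C4 forms and C2-C9 forms, and the product is the bicyclic `N#C[C@@H:9]1[C@@H:2]2C[C@@H:7]([C:5](Cl)=[CH:8]2)[C@H:4]1Cl`. The reacting atoms make a ring of six at the transition state, and the approach treated here is the exo one.

How high is the climb? The forecaster reasoned that a ring-locked diene should react readily and that a single cyano group would help the partner only moderately. It thought both chlorines would take a little reactivity away, and it expected a small extra cost for the exo approach. For the reaction energy, the forecaster reasoned that trading two pi bonds for two sigma bonds should release a good deal of energy, and that the substituents would temper this slightly.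

A word on conventions: unless something else is named, an energy here is an electronic energy at ωB97M-V/def2-TZVP on geometries from B3LYP-D3(BJ)/def2-SVP in the gas phase, and a barrier is counted from the separated molecules. For the saddle point the calculation finds a 15.9 kcal/mol barrier in electronic energy above the separated molecules at ωB97M-V/def2-TZVP//B3LYP-D3(BJ)/def2-SVP in the gas phase. On that height, the blind forecast of 21.0 kcal/mol for the barrier in electronic energy above the separated molecules at ωB97M-V/def2-TZVP//B3LYP-D3(BJ)/def2-SVP in the gas phase lies 5.1 kcal/mol over the calculated value. The blind forecast of -31.0 kcal/mol for the reaction energy in electronic energy between the separate, relaxed molecules of the two sides at ωB97M-V/def2-TZVP//B3LYP-D3(BJ)/def2-SVP in the gas phase lies 1.3 kcal/mol over the calculated value and counts as a hit.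

The same saddle point can be quoted in other kinds of energy. With vibrations included, going from electronic energy to electronic energy with zero-point energy at B3LYP-D3(BJ)/def2-SVP in the gas phase raises the barrier, counted from the separated molecules, by 1.9 kcal/mol. For the thermal step, going from electronic energy to enthalpy at B3LYP-D3(BJ)/def2-SVP in the gas phase raises the barrier, counted from the separated molecules, by 1.1 kcal/mol. Then comes a 31.1 kcal/mol barrier in free energy (harmonic, 1 atm) above the separated molecules at ωB97M-V/def2-TZVP//B3LYP-D3(BJ)/def2-SVP in the gas phase.

Soft vibrations can be handled another way. After Grimme, each vibration's entropy lies between that of a harmonic oscillator and that of a free rotor, closer to the rotor the softer the vibration is, while zero-point energy and enthalpy stay harmonic. Treated like this, the step has a 31.5 kcal/mol barrier in free energy (low modes after Grimme, 1 atm) above the separated molecules at ωB97M-V/def2-TZVP//B3LYP-D3(BJ)/def2-SVP in the gas phase. Changing the standard state as well leaves a 29.6 kcal/mol barrier in free energy (low modes after Grimme, 1 M) above the separated molecules at ωB97M-V/def2-TZVP//B3LYP-D3(BJ)/def2-SVP in the gas phase.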